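The forecaster could see the drawn structures and the list of changing bonds, and it could see no number from the calculation. The step as drawn is `c1cc(F)ccc1/[N:4]=[CH:8]/[C@]12CC[C@@H](C(C)=C)C[C@@H]2O1.[N:3]1([C@@H](CCC1)[C:6](=O)[OH:11])/[CH:1]=[CH:10]/C>>C1C/[N+:3]([C@@H](C1)[C:6]([O-:11])=O)=[CH:1]\[C@@H:10](C)[C@H:8]([C@]12[C@H](C[C@@H](CC1)C(C)=C)O2)[NH:4]c1ccc(cc1)F`. The change drawn is an addition of a proline enamine to an imine.

In the substrate, C8 carries a double bond to N4, N4 bears a para-fluorophenyl ring, and C8 is attached to a quaternary carbon of the epoxide. In the propanal proline enamine, C1 and C10 share a double bond, C1 is bonded to the ring nitrogen N3, and C10 bears a methyl group. The carboxylic acid on the pyrrolidine ring holds H11 on O11, and O11 is bonded to C6. Two bonds form, C8-C10 and N4-H11, and one breaks, H11-O11. C1-C10 and C8-N4 each drop to a single bond, and N3-C1 becomes a double bond. The product has a positive charge on N3 and a negative charge on O11.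

The forecaster pictured a cyclic arrangement with C10 attacking C8 and the acid delivering H11 to N4. The forecaster reasoned that N3 would push electron density onto C10. The forecaster argued that the acid and the epoxide oxygen would both activate the imine. The forecaster assumed that the acid would sit close to N4 in the reactants, with much of the organisation paid for. The quaternary epoxide carbon beside C8 should make attack there somewhat harder. The forecaster thought that charge separation would cost energy, and it reasoned that the nearby carboxylate would offset much of that cost. The forecaster judged the balance and guessed a barrier from it. The forecaster reasoned that N4 would be much more basic than the carboxylate once C8 came under attack, and that the proton should stand close to N4. The forecaster pictured C8-C10 as long but clearly engaged, since the pair should be strongly activated.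

A neural network potential named OrbMol v2 yielded the energies and geometries. The zero is the two partners' complex, with gas-phase electronic energy, save where noted.

For this step the calculation arrives at a 20.4 kcal/mol barrier. The blind guess of 10.0 kcal/mol for the barrier lies 10.4 kcal/mol under the calculated value. The energy of the whole step comes to a reaction energy of -2.2 kcal/mol between the path's two minima. The barrier is that of one starting conformer.

Now the geometry of the new carbon-carbon bond. The optimised structures have C8-C10 at 1.58 Å at the path's product end and C8-C10 at 2.42 Å at the saddle point. The guess of 2.05 Å for C8-C10 is 0.37 Å shorter than the calculated value. GFN2-xTB provided the bond orders, of Wiberg's kind. The new bond appears as C8-C10 with a bond order of 0.24 in the transition structure. The enamine unit carries C1-C10 with a bond order of 1.47 and N3-C1 with a bond order of 1.37. The imine and the carboxyl group carry C8-N4 with a bond order of 1.45 and O11-C6 with a bond order of 1.36.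

That leaves the proton. The bond to oxygen appears as H11-O11 at 1.00 Å at the start of the path and H11-O11 at 1.48 Å at the saddle. The two bonds to H11 carry H11-O11 with a bond order of 0.16 and N4-H11 with a bond order of 0.71. For the bond to nitrogen, the calculation reports N4-H11 at 1.02 Å at the end of the path and N4-H11 at 1.09 Å at the saddle. The guess of 1.15 Å for N4-H11 is 0.06 Å longer than the calculated value. The potential was fitted to ωB97M-V with def2-TZVPD. A fit to DFT on steps of this kind lowered the energy of the saddle point by three tenths of a kcal/mol.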